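What has to be made can be read from the drawing: `FC(F)[C:9]#[N+:5][N-:8]c1ccccc1.C1C[C:1](=[O:7])C1>>FC(F)[C:9]1=[N:5][N:8](c2ccccc2)[C:1]2(CCC2)[O:7]1` needs C9-O7 and N8-C1, two new bonds, and no bond is drawn as breaking. C9 is the carbon that bears the difluoromethyl group, N8 is the nitrogen that bears the phenyl ring, and the carbonyl group of the four-membered ring ketone supplies O7 and C1. O7-C1 drops to a single bond. C9-N5 is drawn triple on the left and double on the right. A ring of five atoms closes through C9, N5, N8, C1 and O7, and C1 stays a member of its four-membered ring.

As drawn, from left to right, this step is a 1,3-dipolar cycloaddition of a nitrile imine to a carbonyl group.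

Two things have to be known about this step. How high does its saddle point stand, and what exactly is being quoted when somebody answers with one number? A barrier is a difference, so a sceptic asks for both ends of it and for the model behind it. Unless something else is named, an energy here is an electronic energy at ωB97M-V/def2-TZVP on geometries from B3LYP-D3(BJ)/def2-SVP in the gas phase and a barrier is counted from the separated molecules.

On that footing the saddle point carries a 7.8 kcal/mol barrier above the separated molecules, in electronic energy at ωB97M-V/def2-TZVP//B3LYP-D3(BJ)/def2-SVP in the gas phase.

Can that number be quoted alone? What becomes of it when the structures stay put and the method for the energy changes? Level after level on the same structures (the saddle point and the minima on both sides, from B3LYP-D3(BJ)/def2-SVP), the barrier in electronic energy above the separated molecules in the gas phase reads 4.7 kcal/mol at B3LYP-D3(BJ)/def2-SVP, 11.9 kcal/mol at B3LYP/6-31G(d), 10.7 kcal/mol at M06-2X/def2-TZVP, 10.5 kcal/mol at ωB97X-D/def2-TZVP and 7.8 kcal/mol at ωB97M-V/def2-TZVP.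

A careful reader then wants each difference from the level that made the geometries. In one comparison, set against B3LYP-D3(BJ)/def2-SVP, B3LYP/6-31G(d)//B3LYP-D3(BJ)/def2-SVP raises the barrier, counted from the separated molecules, by 7.2 kcal/mol; both barriers are in electronic energy in the gas phase. In a second, set against B3LYP-D3(BJ)/def2-SVP, M06-2X/def2-TZVP//B3LYP-D3(BJ)/def2-SVP raises the barrier, counted from the separated molecules, by 6.0 kcal/mol; both barriers are in electronic energy in the gas phase. In a third, set against B3LYP-D3(BJ)/def2-SVP, ωB97X-D/def2-TZVP//B3LYP-D3(BJ)/def2-SVP raises the barrier, counted from the separated molecules, by 5.8 kcal/mol; both barriers are in electronic energy in the gas phase.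

Does the surroundings' model move the number as well? The question goes to two media, each under two continuum models. In the one medium, the barrier, counted from the separated molecules, rises by 2.4 kcal/mol on the way from the gas phase into a conductor-like polarizable continuum model of toluene, at B3LYP-D3(BJ)/def2-SVP, in electronic energy. Under its second model, the barrier, counted from the separated molecules, rises by 3.0 kcal/mol on the way from the gas phase into the SMD (solvation model based on density) continuum model of toluene, at B3LYP-D3(BJ)/def2-SVP, in electronic energy. In the other medium, the barrier, counted from the separated molecules, rises by 4.3 kcal/mol on the way from the gas phase into a conductor-like polarizable continuum model of acetonitrile, at B3LYP-D3(BJ)/def2-SVP, in electronic energy. Under its second model, the barrier, counted from the separated molecules, rises by 4.5 kcal/mol on the way from the gas phase into the SMD (solvation model based on density) continuum model of acetonitrile, at B3LYP-D3(BJ)/def2-SVP, in electronic energy.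

One question remains: where does the step lead, once the five-membered ring is closed?

The path has a -36.0 kcal/mol reaction energy between the minima at the two ends of the path, in electronic energy at B3LYP-D3(BJ)/def2-SVP in the gas phase.

The step has a -44.1 kcal/mol reaction energy between the minima at the two ends of the path, in electronic energy at ωB97M-V/def2-TZVP//B3LYP-D3(BJ)/def2-SVP in the gas phase.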